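In `[OH:8][CH2:3]C(F)F` the carbinol carbon C3 carries a difluoromethyl group, the hydroxyl oxygen O8 and the hydrogen H3. In `[CH2:1]=[N:5]c1ccc(Br)cc1` the imine carbon C1 is an unsubstituted methylene end, and the imine nitrogen N5 bears a bromophenyl group. The reaction as drawn is `FC(F)[CH2:3][OH:8].Brc1ccc([N:5]=[CH2:1])cc1>>FC(F)[CH:3]=[O:8].Brc1ccc([NH:5][CH3:1])cc1`. The bonds H3-C3 and O8-H8 break, while H3-C1 and H8-N5 form. C3-O8 rises to a double bond and C1-N5 drops to a single bond. As drawn, from left to right, this step is an uncatalysed transfer of two hydrogens from an alcohol to an imine.

The forecaster pictured H8 moving as a proton and H3 moving as a hydride in one cyclic arrangement. The stretching of two bonds to hydrogen at once should cost energy, and the close approach of C3 to C1 should cost energy as well. The difluoromethyl group should weaken hydride donation from C3. The unsubstituted C1 and the bromophenyl group on N5 should ease hydride acceptance. Saturating the imine should release energy, since the nitrogen lone pair of the product could conjugate with the ring. Oxidising the alcohol to the aldehyde should cost energy, and the fluorines should add to that cost. The forecaster concluded that the imine side would outweigh the alcohol side.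

Unless something else is named, an energy here is an electronic energy at ωB97M-V/def2-TZVP on geometries from B3LYP-D3(BJ)/def2-SVP in the gas phase and a barrier is counted from the separated molecules. The calculation gives a barrier that comes to 28.3 kcal/mol above the separated molecules, in electronic energy at ωB97M-V/def2-TZVP//B3LYP-D3(BJ)/def2-SVP in the gas phase. The blind forecast of 36.0 kcal/mol for the barrier in electronic energy above the separated molecules at ωB97M-V/def2-TZVP//B3LYP-D3(BJ)/def2-SVP in the gas phase came out 7.7 kcal/mol too high.

That figure is one of several for the same saddle point. Zero-point energy is the vibrational energy that a molecule keeps even in its lowest vibrational state. The zero-point term brings a barrier that comes to 26.4 kcal/mol above the separated molecules, in electronic energy with zero-point energy at ωB97M-V/def2-TZVP//B3LYP-D3(BJ)/def2-SVP in the gas phase. Enthalpy comes next, with a barrier that comes to 25.7 kcal/mol above the separated molecules, in enthalpy at ωB97M-V/def2-TZVP//B3LYP-D3(BJ)/def2-SVP in the gas phase. Free energy then shows a barrier that comes to 39.0 kcal/mol above the separated molecules, in free energy (harmonic, 1 atm) at ωB97M-V/def2-TZVP//B3LYP-D3(BJ)/def2-SVP in the gas phase. The low-mode treatment yields a barrier that comes to 40.2 kcal/mol above the separated molecules, in free energy (low modes after Grimme, 1 atm) at ωB97M-V/def2-TZVP//B3LYP-D3(BJ)/def2-SVP in the gas phase. A change of standard state gives a barrier that comes to 37.1 kcal/mol above the separated molecules, in free energy (harmonic, 1 M) at ωB97M-V/def2-TZVP//B3LYP-D3(BJ)/def2-SVP in the gas phase. Both treatments in place leave a barrier that comes to 38.3 kcal/mol above the separated molecules, in free energy (low modes after Grimme, 1 M) at ωB97M-V/def2-TZVP//B3LYP-D3(BJ)/def2-SVP in the gas phase.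

The count can also start from the complex that the two molecules form. From that zero the saddle point stands at a barrier that comes to 36.2 kcal/mol above the complex of the two partners, in electronic energy at ωB97M-V/def2-TZVP//B3LYP-D3(BJ)/def2-SVP in the gas phase. The same zero in free energy shows a barrier that comes to 35.2 kcal/mol above the complex of the two partners, in free energy (harmonic, 1 M) at ωB97M-V/def2-TZVP//B3LYP-D3(BJ)/def2-SVP in the gas phase. The gap between the two zeros can also be read on the method used for the geometries. Counted from the complex of the two partners the barrier in electronic energy at B3LYP-D3(BJ)/def2-SVP in the gas phase is 13.1 kcal/mol higher than counted from the separated molecules. One caution: in a basis of this size each partner borrows the other's basis functions once the two are close, which lowers the complex and the transition state by a few kcal/mol against the separated molecules (basis-set superposition).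

What remains is where the step leads. The path closes with a reaction energy that comes to 1.7 kcal/mol between the minima at the two ends of the path, in electronic energy at ωB97M-V/def2-TZVP//B3LYP-D3(BJ)/def2-SVP in the gas phase. The geometry method records a reaction energy that comes to 1.5 kcal/mol between the minima at the two ends of the path, in electronic energy at B3LYP-D3(BJ)/def2-SVP in the gas phase. The free molecules show a reaction energy that comes to -3.2 kcal/mol between the separate, relaxed molecules of the two sides, in electronic energy at ωB97M-V/def2-TZVP//B3LYP-D3(BJ)/def2-SVP in the gas phase. The blind forecast of -5.0 kcal/mol for the reaction energy in electronic energy between the separate, relaxed molecules of the two sides at ωB97M-V/def2-TZVP//B3LYP-D3(BJ)/def2-SVP in the gas phase came out 1.8 kcal/mol too low, which counts as a hit.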